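Start with what sits where in this reaction: `C/[N+:2]([O-:4])=[CH:5]/c1cccc(Cl)c1.FC(F)[C:7]#[CH:1]>>C[N:2]1[O:4][C:7](C(F)F)=[CH:1][C@H:5]1c1cccc(Cl)c1`. You can read it straight off the drawing. C5 carries a hydrogen and a meta-chlorophenyl ring, and it is double-bonded to N2. N2 carries a methyl group and O4, which bears the negative charge. In the other molecule, C7 carries the difluoromethyl group and C1 carries a hydrogen. As drawn, from left to right, this step is a 1,3-dipolar cycloaddition of a nitrone to an alkyne. Which bonds must form? C5-C1 and O4-C7. The new ring holds five atoms: N2, O4, C7, C1 and C5.

What might you conclude from those groups? The forecaster reasoned that the difluoromethyl group would lower the alkyne orbitals and make the alkyne more electrophilic. That should help a nitrone whose highest occupied orbital would be the main donor. The meta-chlorophenyl group on C5 should withdraw slightly and should cost a little by rotating out of conjugation. The forecaster judged the barrier from these two effects.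

And the overall energy? The forecaster reasoned that the step would trade one alkyne pi bond and the nitrone pi bond for two sigma bonds. It expected a downhill step because the alkyne pi bond should be weak and a five-membered ring should add no further penalty.

So how high is the climb? What follows is electronic energy at ωB97M-V/def2-TZVP on geometries from B3LYP-D3(BJ)/def2-SVP in the gas phase, with each barrier counted from the separated molecules, wherever nothing else is named. The calculation finds a barrier that comes to 11.5 kcal/mol above the separated molecules, in electronic energy at ωB97M-V/def2-TZVP//B3LYP-D3(BJ)/def2-SVP in the gas phase. The blind forecast of 16.0 kcal/mol for the barrier in electronic energy above the separated molecules at ωB97M-V/def2-TZVP//B3LYP-D3(BJ)/def2-SVP in the gas phase came out 4.5 kcal/mol too high.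

Now go through the kinds of energy, one at a time. The next entry is a barrier that comes to 12.2 kcal/mol above the separated molecules, in electronic energy with zero-point energy at ωB97M-V/def2-TZVP//B3LYP-D3(BJ)/def2-SVP in the gas phase. Then comes a barrier that comes to 11.9 kcal/mol above the separated molecules, in enthalpy at ωB97M-V/def2-TZVP//B3LYP-D3(BJ)/def2-SVP in the gas phase.

Next is the quantity a rate constant depends on: the work of reaching the saddle point with heat and entropy both counted. For this step you have a barrier that comes to 24.8 kcal/mol above the separated molecules, in free energy (harmonic, 1 atm) at ωB97M-V/def2-TZVP//B3LYP-D3(BJ)/def2-SVP in the gas phase. What of the low modes? Their treatment gives a barrier that comes to 26.0 kcal/mol above the separated molecules, in free energy (low modes after Grimme, 1 atm) at ωB97M-V/def2-TZVP//B3LYP-D3(BJ)/def2-SVP in the gas phase. And the standard state? Here you meet a barrier that comes to 22.9 kcal/mol above the separated molecules, in free energy (harmonic, 1 M) at ωB97M-V/def2-TZVP//B3LYP-D3(BJ)/def2-SVP in the gas phase, and beside it a barrier that comes to 24.1 kcal/mol above the separated molecules, in free energy (low modes after Grimme, 1 M) at ωB97M-V/def2-TZVP//B3LYP-D3(BJ)/def2-SVP in the gas phase.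

Where does the count begin? Move the zero, and the same saddle point shows a barrier that comes to 19.2 kcal/mol above the complex of the two partners, in electronic energy at ωB97M-V/def2-TZVP//B3LYP-D3(BJ)/def2-SVP in the gas phase. Its free-energy partner is a barrier that comes to 20.6 kcal/mol above the complex of the two partners, in free energy (low modes after Grimme, 1 M) at ωB97M-V/def2-TZVP//B3LYP-D3(BJ)/def2-SVP in the gas phase. How far apart do the two zeros lie? Counted from the complex of the two partners the barrier in electronic energy at B3LYP-D3(BJ)/def2-SVP in the gas phase is 10.8 kcal/mol higher than counted from the separated molecules. One caution: in a basis of this size each partner borrows the other's basis functions once the two are close, which lowers the complex and the transition state by a few kcal/mol against the separated molecules (basis-set superposition).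

Where does the step lead? The path has a reaction energy that comes to -36.3 kcal/mol between the minima at the two ends of the path, in electronic energy at B3LYP-D3(BJ)/def2-SVP in the gas phase. The step shows a reaction energy that comes to -42.5 kcal/mol between the minima at the two ends of the path, in electronic energy at ωB97M-V/def2-TZVP//B3LYP-D3(BJ)/def2-SVP in the gas phase. The two sides show a reaction energy that comes to -49.9 kcal/mol between the separate, relaxed molecules of the two sides, in electronic energy at ωB97M-V/def2-TZVP//B3LYP-D3(BJ)/def2-SVP in the gas phase. The blind forecast of -35.0 kcal/mol for the reaction energy in electronic energy between the separate, relaxed molecules of the two sides at ωB97M-V/def2-TZVP//B3LYP-D3(BJ)/def2-SVP in the gas phase came out 14.9 kcal/mol too high.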